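`CC(C)C[C:8]1=[CH:1][CH2:5]O[CH2:9]1`

You have a ring oxygen bonded to C5 and to C9, and an isobutyl group on C8, the neighbour of C9, in the reaction as drawn: `CC(C)C[C:8]1=[CH:1][CH2:5]O[CH2:9]1>>CC(C)C[c:8]1[cH:1][cH:5]o[cH:9]1.[H][H]`. As drawn, from left to right, this step is a loss of dihydrogen from a five-membered ring (a 1,4-elimination across the ring). What is the molecule on the left? It is a dihydrofuran, a five-membered ring of four carbons and one oxygen, with its ring double bond between C8 and C1. C5 and C9 are each a methylene carbon carrying two hydrogens, among them H5 on C5 and H9 on C9. C1 carries one hydrogen, C8 none. And on the right? Two molecules: the furan `CC(C)C[c:8]1[cH:1][cH:5]o[cH:9]1` and dihydrogen, `[H][H]`. Which bonds are gone? C5-H5 and C9-H9 break. Which is new? H5-H9 forms. In the ring, C5-C1 rises to a double bond, C8-C9 rises to a double bond, and C1-C8 drops to a single bond.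

A reaction energy is the difference between the separate, relaxed molecules of the two sides; both levels are run on one set of geometries, from B3LYP-D3(BJ)/def2-SVP; the energies are electronic, in the gas phase. This step's reaction energy reads 11.8 kcal/mol at B3LYP/def2-SVP and 13.4 kcal/mol at B3LYP-D3(BJ)/def2-SVP: the reaction energy shifts by +1.6 kcal/mol. Over 210 counted steps of this class, the shift has a median of +1.7 kcal/mol, eight of ten from +1.4 kcal/mol to +2.1 kcal/mol; this step, one of those counted, lies inside that span. For a further step of this class, the class's rule gives its reaction energy at B3LYP-D3(BJ)/def2-SVP as the one at B3LYP/def2-SVP plus 1.7 kcal/mol, give or take 0.4 kcal/mol, that span's farthest reach from its median; such a margin covers the move from one level to the other and says nothing of the error left at the second. For this step the rule yields 11.8 kcal/mol plus 1.7 kcal/mol, that is 13.5 kcal/mol; at B3LYP-D3(BJ)/def2-SVP the calculation gives 13.4 kcal/mol, a gap of 0.1 kcal/mol, inside the margin.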